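Read from the drawing, the reaction is `C[C:5](=[O:6])/[CH:1]=[CH:3]\[O:4][C:7](=O)c1cccnc1>>C/[C:5]([O:6][C:7](=O)c1cccnc1)=[CH:1]/[CH:3]=[O:4]`. On the left, C5 carries a methyl group and the carbonyl oxygen O6, and it is joined to C1. C1 is double-bonded to C3, and C3 bears O4. O4 is the ester oxygen: it links C3 to C7, the carbonyl carbon of an acyl group that carries a pyridine ring. On the right, C7 is bonded to O6, C5 keeps its methyl group and is double-bonded to C1, and C3 is an aldehyde carbon with O4 as its carbonyl oxygen. O6-C7 forms and O4-C7 breaks. In the drawn structures, C5-C1 and C3-O4 each rise to a double bond, while O6-C5 and C1-C3 each drop to a single bond. The step drawn here, read from left to right, is a 1,5-shift of an acyl group between the two oxygens of an enol ester of a 1,3-dicarbonyl compound.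

The forecaster pictured bond making and bond breaking at C7 in one motion. The forecaster reasoned that the pyridine ring would make C7 slightly more electrophilic than a plain benzoate. O6 should attack with the modest nucleophilicity of a carbonyl oxygen. The forecaster judged the height of the barrier from these features. For the two ends, the forecaster argued that a ketone carbonyl should be more stabilized than an aldehyde carbonyl by its extra carbon substituent. It reasoned that the ester on the more substituted enol carbon would not fully compensate. The product should therefore lie above the reactant.

What follows is electronic energy at ωB97M-V/def2-TZVP on geometries from B3LYP-D3(BJ)/def2-SVP in the gas phase wherever nothing else is named, with each barrier counted from the reactant at its lowest located minimum. For the passage of C7 between the two oxygens, the calculation gives a barrier of 19.9 kcal/mol in electronic energy above the reactant at its lowest located minimum at ωB97M-V/def2-TZVP//B3LYP-D3(BJ)/def2-SVP in the gas phase. The blind forecast of 27.0 kcal/mol for the barrier in electronic energy above the reactant at its lowest located minimum at ωB97M-V/def2-TZVP//B3LYP-D3(BJ)/def2-SVP in the gas phase came out 7.1 kcal/mol too high.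

The same structures can be carried to other levels. Keeping the structures of the saddle point and of the minima on both sides as B3LYP-D3(BJ)/def2-SVP gave them, the barrier in electronic energy above the reactant at its lowest located minimum in the gas phase is 18.9 kcal/mol at B3LYP-D3(BJ)/def2-SVP, 18.5 kcal/mol at B3LYP-D3(BJ)/6-31G(d), 22.6 kcal/mol at M06-2X/def2-TZVP, 18.9 kcal/mol at PBE0-D3(BJ)/def2-TZVP and 19.9 kcal/mol at ωB97M-V/def2-TZVP. Three comparisons start from the level of the geometries. In the first, the functional stays and the basis set changes: in electronic energy in the gas phase, the change from B3LYP-D3(BJ)/def2-SVP to B3LYP-D3(BJ)/6-31G(d)//B3LYP-D3(BJ)/def2-SVP moves the barrier, counted from the reactant at its lowest located minimum, by 0.4 kcal/mol, which counts as about the same. The second changes both functional and basis set: in electronic energy in the gas phase, the change from B3LYP-D3(BJ)/def2-SVP to PBE0-D3(BJ)/def2-TZVP//B3LYP-D3(BJ)/def2-SVP moves the barrier, counted from the reactant at its lowest located minimum, by 0.0 kcal/mol, which counts as about the same. A third comparison also changes both: in electronic energy in the gas phase, the change from B3LYP-D3(BJ)/def2-SVP to M06-2X/def2-TZVP//B3LYP-D3(BJ)/def2-SVP raises the barrier, counted from the reactant at its lowest located minimum, by 3.7 kcal/mol.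

That leaves the destination of the step. The step ends with a reaction energy of 0.4 kcal/mol in electronic energy between the minima at the two ends of the path at ωB97M-V/def2-TZVP//B3LYP-D3(BJ)/def2-SVP in the gas phase. The calculation also holds a reaction energy of -0.3 kcal/mol in electronic energy between the minima at the two ends of the path at B3LYP-D3(BJ)/def2-SVP in the gas phase. The step further carries a reaction energy of 5.3 kcal/mol in electronic energy between the separate, relaxed molecules of the two sides at ωB97M-V/def2-TZVP//B3LYP-D3(BJ)/def2-SVP in the gas phase. The blind forecast of 2.0 kcal/mol for the reaction energy in electronic energy between the separate, relaxed molecules of the two sides at ωB97M-V/def2-TZVP//B3LYP-D3(BJ)/def2-SVP in the gas phase came out 3.3 kcal/mol too low.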